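`O=[C:7]=[CH:3]F.C1CC1[CH:2]=[O:6]`

Which bonds have to be made and which have to give way among C3, C2, C7 and O6 in `O=[C:7]=[CH:3]F.C1CC1[CH:2]=[O:6]>>O=[C:7]1[C@H:3](F)[C@H:2](C2CC2)[O:6]1`? As drawn, from left to right, this step is a [2+2] cycloaddition of a ketene with a carbonyl compound to a beta-lactone. Start with the molecule on the left, `O=[C:7]=[CH:3]F`. What is it? It is a ketene carrying fluorine: C7 is the central carbon, doubly bonded to an unlabelled oxygen on one side and to C3 on the other, and C3 bears the fluorine and one hydrogen. And the partner, `[O:6]=[CH:2]C1CC1`? That is an aldehyde: C2 is the carbonyl carbon, doubly bonded to O6, and it bears one hydrogen and a cyclopropyl group, a three-membered carbon ring attached through one of its carbons.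

Now pair the atoms. You need two new bonds. C3-C2 forms, linking the fluorine-bearing carbon of the ketene to the carbonyl carbon of the aldehyde. C7-O6 forms, linking the central ketene carbon to the aldehyde oxygen. What happens to the double bonds at these atoms? Nothing comes apart outright: C3-C7 drops to a single bond, and C2-O6 drops to a single bond. The unlabelled oxygen stays doubly bonded to C7 on both sides of the arrow, and the cyclopropyl ring is drawn intact on both sides as well.

What is new in `O=[C:7]1[O:6][C@@H:2](C2CC2)[C@H:3]1F`? You find a four-membered ring of C7, C3, C2 and O6. C7 is now a ring carbonyl carbon bonded to O6 and C3, C3 bears the fluorine and its hydrogen, C2 bears its hydrogen and the cyclopropyl group, and O6 is the ring oxygen. The drawing fixes the configuration at C3 and at C2.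

B3LYP-D3(BJ)/def2-SVP for energies, geometries and harmonic frequencies alike, ideal gases at 298.15 K and 1 atm each; in this class two molecules meet at the saddle point, and barriers count from the separated molecules. From electronic to Gibbs free energy a barrier adds three changes: zero-point energy, thermal enthalpy, and entropy times minus the temperature. In electronic energy 12.7 kcal/mol, in free energy 26.9 kcal/mol: this reaction's correction comes to +14.2 kcal/mol. Two molecules become one unit at the saddle point, so free motion turns into vibration: the entropy term alone comes to +13.4 kcal/mol. 380 reactions of the class are counted: their median correction is +14.2 kcal/mol, and four of five run from +13.6 kcal/mol to +15.1 kcal/mol; here it lies inside that range. Among these reactions a correction of +14.2 kcal/mol brought the electronic barrier to the one in free energy, within a margin of 0.9 kcal/mol, in at least four cases in five. Here: 26.9 kcal/mol by the sum, 26.9 kcal/mol by the calculation: 0.0 kcal/mol apart, inside the margin.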